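Read as drawn, the reaction `C[C:3]#[C:4][C:5](O)=[O:6].[H][H]>>C[CH:3]=[C:4]=[C:5](O)[OH:6]` has a methyl group on C3, which is one end of the triple bond C3-C4. C4 carries no group of its own and is bonded to C5, the carboxyl carbon, which bears a hydroxyl group and the carbonyl oxygen O6. The hydroxyl oxygen carries no label among the reacting atoms. The other partner is a bare molecule of dihydrogen, its two atoms named Ha and Hb. Two bonds must form, C3-Hb and O6-Ha, and one must break, Ha-Hb. The heavy atoms are redrawn as well: C5-O6 drops to a single bond, C5-C4 rises to a double bond, and C3-C4, triple on the left of the arrow, stands as a double bond on the right. In the structure on the right, C3, C4 and C5 are joined by two double bonds in a row, and C5 bears two hydroxyl groups. At the transition state the reacting atoms C3, C4, C5, O6, Ha and Hb form a ring of six atoms.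

From these structures alone, the forecaster reasoned that both hydrogens would arrive through a single transition state with no intermediate on the way. The carbonyl oxygen should be the most polar acceptor, and the forecaster argued that the dihydrogen molecule would dock there first. Ha would then be drawn toward O6 while Ha-Hb stretched and polarised. Hb would be left hydridic and aimed at C3, which the forecaster thought the electron-poor end of the conjugated acid. The forecaster concluded that O6-Ha would change ahead of Ha-Hb. The forecaster reasoned that splitting Ha-Hb with no metal or polar catalyst would be costly, even for a step that it expected to run moderately downhill. It judged that a step of that kind would have its transition state roughly midway between the two ends.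

How high is the barrier, where does the transition state lie, and in what sequence do the bonds move? Before the path is followed, its terms need fixing. The level is B3LYP-D3(BJ)/def2-SVP in the gas phase and the energies are given in electronic energy, unless something else is named; a barrier is counted from the complex of the two partners. In addition, bond orders are Wiberg bond orders in the IAO basis. The path is followed here over the stretch in which the bonds change, and a place on it is given as a percentage of that stretch. The three bonds that carry the two hydrogens are the ones to look at, with the energy beside them.

At 29% of the stretch of the path in which the bonds change the electronic energy at B3LYP-D3(BJ)/def2-SVP in the gas phase is 30.0 kcal/mol above the complex of the two partners, with C3-Hb at 1.84 Å (bond order 0.10), O6-Ha at 1.64 Å (0.12), Ha-Hb at 0.79 Å (0.80).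

Next comes the top of the path. The calculation arrives at a barrier in electronic energy above the complex of the two partners at B3LYP-D3(BJ)/def2-SVP in the gas phase that comes to 38.0 kcal/mol, and beside it stands a barrier in electronic energy above the complex of the two partners at ωB97M-V/def2-TZVP//B3LYP-D3(BJ)/def2-SVP in the gas phase that comes to 43.0 kcal/mol. The blind forecast of 56.0 kcal/mol for the barrier in electronic energy above the complex of the two partners at B3LYP-D3(BJ)/def2-SVP in the gas phase lies 18.0 kcal/mol over the calculated value.

What do the three bonds look like at that summit? The transition state comes at 56% of the stretch of the path in which the bonds change. At 56% of the stretch of the path in which the bonds change the electronic energy at B3LYP-D3(BJ)/def2-SVP in the gas phase is 38.0 kcal/mol above the complex of the two partners, with C3-Hb at 1.52 Å (bond order 0.37), O6-Ha at 1.35 Å (0.35), Ha-Hb at 0.96 Å (0.48). The blind forecast that the transition state would be central holds: judged by how far the bond changes have come, the transition state is central.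

That leaves the sequence. Do the two new bonds and the old one move one after the other, or in a single sweep? Along the path O6-Ha and C3-Hb change together. O6-Ha and C3-Hb are about equally far along at the transition state. Each of the three bonds can also be placed on that same stretch. O6-Ha is half changed at 61% of the stretch of the path in which the bonds change, and C3-Hb is half changed at 62% of that stretch. Ha-Hb is half changed at 55% of that stretch. The blind forecast that O6-Ha would change before Ha-Hb along the path has the numbers leaning against it: they put Ha-Hb ahead, though not by enough on every measure for a firm call. Over the whole path, the forecast that the path would run in one stage holds: along the path the bonds change in one stage.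

One further look at the same three bonds belongs past the summit.

At 76% of the stretch of the path in which the bonds change the electronic energy at B3LYP-D3(BJ)/def2-SVP in the gas phase is 26.2 kcal/mol above the complex of the two partners, with C3-Hb at 1.30 Å (bond order 0.72), O6-Ha at 1.07 Å (0.67), Ha-Hb at 1.26 Å (0.13). The point at 76% of that stretch is not the path's end: its energy stands 35.7 kcal/mol above the minimum at the product end of the path. The calculation finds a reaction energy of -9.5 kcal/mol in electronic energy between the minima at the two ends of the path at B3LYP-D3(BJ)/def2-SVP in the gas phase.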